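`C[C:8]1=[C:4](c2ncco2)[N:7](C)[C:2](=[O:5])[C:3]1=O`

Ring first, groups next. The reactant is a five-membered ring with one nitrogen and four carbons. Going round it: C8 carries a methyl group, C4 next to it carries an oxazole ring, N7 carries a second methyl group, C2 carries O5 as a carbonyl oxygen, and C3 carries a carbonyl oxygen of its own. C8 and C4 share the ring's double bond. C2 sits between N7 and C3, and C3 closes the ring back to C8. So the two carbonyl carbons are neighbours, and one of them is also bonded to the methylated nitrogen.

The reaction as drawn: `C[C:8]1=[C:4](c2ncco2)[N:7](C)[C:2](=[O:5])[C:3]1=O>>C[C:8](/[C:4](c1ncco1)=[N:7]/C)=[C:3]=O.[C-:2]#[O+:5]`. As drawn, from left to right, this step is a loss of carbon monoxide from a pyrrole-2,3-dione to an imidoylketene.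

Read the drawing bond by bond. N7-C2 and C2-C3 break, so C2 leaves the ring with O5 as carbon monoxide. What stays is the open chain `C/[N:7]=[C:4](/[C:8](C)=[C:3]=O)c1ncco1`, with C3, C8, C4 and N7 in a row. N7-C4 rises to a double bond, C3-C8 rises to a double bond, C2-O5 rises to a triple bond, and C8-C4 drops to a single bond. C3 keeps its oxygen and ends as the ketene carbon. The methyl group stays on C8, the oxazole ring on C4, the other methyl group on N7.

What would one expect from these structures alone? The forecaster reasoned that C2-C3 would be weak and easy to stretch as a bond between two carbonyl carbons. N7-C2 was thought to resist cleavage as an amide bond until the nitrogen lone pair would be needed for the imine. The forecaster expected C2-C3 to change first and N7-C2 to let go only once C3 had begun to flatten toward the ketene geometry. That should give a path in two recognisable stages, with carbon monoxide leaving nitrogen in the second. The forecaster judged that the products would lie above the reactant in electronic energy and that the transition state would be late. It thought that C2-C3 would be essentially gone there and N7-C2 substantially stretched. It reasoned that conjugation of the oxazole ring with the forming imine would bring the barrier down somewhat, and it thought that the methyl group on C8 would help as well.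

Two conventions for everything below. Energies are given in electronic energy at B3LYP-D3(BJ)/def2-SVP in the gas phase, unless something else is named, and a barrier is counted from the minimum at the reactant end of the path. Charges are IAO charges and bond orders are Wiberg bond orders in the IAO basis.

What to watch along the path are the two ring bonds at C2, N7-C2 and C2-C3, with lengths and bond orders side by side. At 2% of the stretch of the path in which the bonds change the electronic energy at B3LYP-D3(BJ)/def2-SVP in the gas phase is 12.4 kcal/mol above the minimum at the reactant end of the path, with N7-C2 at 1.41 Å (bond order 1.10), C2-C3 at 1.71 Å (0.79).

Where does the transition state lie? The transition state lies at 58% of the stretch of the path in which the bonds change. The blind forecast that the transition state would be late holds: judged by how far the bond changes have come, the transition state is late.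

And how high is it? The calculation gives a barrier in electronic energy above the minimum at the reactant end of the path at B3LYP-D3(BJ)/def2-SVP in the gas phase that comes to 53.4 kcal/mol. For a check, the same saddle point carries a barrier in electronic energy above the minimum at the reactant end of the path at ωB97M-V/def2-TZVP//B3LYP-D3(BJ)/def2-SVP in the gas phase that comes to 49.1 kcal/mol. On that height, the blind forecast of 38.0 kcal/mol for the barrier in electronic energy above the minimum at the reactant end of the path at B3LYP-D3(BJ)/def2-SVP in the gas phase was 15.4 kcal/mol too low.

Then the sequence of the two ring bonds. Do they change together or one after the other? N7-C2 is half changed at 37% of the stretch of the path in which the bonds change, and C2-C3 is half changed at 42% of that stretch. The blind forecast that C2-C3 would change before N7-C2 along the path stays open: the calculation does not settle it. Regarding the overall shape of the path, the forecast that the path would run in two stages does not hold: the path runs in one stage.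

Past the saddle point the same two ring bonds get one more look. At 99% of the stretch of the path in which the bonds change the electronic energy at B3LYP-D3(BJ)/def2-SVP in the gas phase is 48.9 kcal/mol above the minimum at the reactant end of the path, with N7-C2 at 2.50 Å (bond order 0.11), C2-C3 at 2.79 Å (0.03). The point at 99% of that stretch is not the path's end: its energy stands 4.4 kcal/mol above the minimum at the product end of the path. The step comes with a reaction energy of 44.5 kcal/mol in electronic energy between the minima at the two ends of the path at B3LYP-D3(BJ)/def2-SVP in the gas phase. With the geometries unchanged, a better level, ωB97M-V/def2-TZVP, gives this step a reaction energy of +34.2 kcal/mol.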